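I start with what is drawn. The ketene `O=[C:5]=[CH:4]Br` has C5 as its central carbon, bonded to the ketene oxygen and to C4. C4 carries the bromine and one hydrogen. The aldehyde partner is `COC[CH:6]=[O:9]` in one member and `C[CH:6]=[O:9]` in the other. Its carbonyl carbon is C6 and its oxygen is O9. Two bonds form: C4-C6 and C5-O9. C4-C5 drops to a single bond. C6-O9 drops to a single bond as well. The product `COC[C@@H]1OC(=O)[C@@H]1Br` has a four-membered ring, and so does `C[C@@H]1OC(=O)[C@@H]1Br`.

Now the one change. It is the group on C6: methoxymethyl in one member, methyl in the other. C6 is itself a reacting atom, so the change sits directly on an atom that takes up a new bond. The methoxymethyl group puts a methylene between C6 and its ether oxygen.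

What would that do? The forecaster expected the attack of O9 on C5 to lead the way. The forecaster reasoned that methyl would raise the electron density on O9. It reasoned that the ether oxygen would pull density from the carbonyl and that O9 would be a poorer nucleophile. It expected a sharper C6 and a contact of the ether oxygen with the ketene carbon to recover part of that loss. The forecaster concluded that the methyl member would have the lower barrier. It guessed a figure for the gap as well.

Energies are given in electronic energy at ωB97M-V/def2-TZVP//B3LYP-D3(BJ)/def2-SVP in the gas phase, unless something else is named, and a barrier is counted from the separated molecules. The blind forecast that the methyl member would have the lower barrier does not hold: the barrier in electronic energy above the separated molecules at ωB97M-V/def2-TZVP//B3LYP-D3(BJ)/def2-SVP in the gas phase for the methyl member, 19.6 kcal/mol, is higher than that for the methoxymethyl member, 18.2 kcal/mol. Concerning the size, the blind forecast of 1.5 kcal/mol for the gap by which the methyl member would lie below the other, both barriers taken in electronic energy above the separated molecules at ωB97M-V/def2-TZVP//B3LYP-D3(BJ)/def2-SVP in the gas phase, came out 2.9 kcal/mol too large. Going from the methyl member to the methoxymethyl member, the barrier in electronic energy above the separated molecules at ωB97M-V/def2-TZVP//B3LYP-D3(BJ)/def2-SVP in the gas phase of the methoxymethyl member lies 1.4 kcal/mol below that of the methyl member.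

Next I look at the transition states. The group stands on C6. The bond to ask about is C4-C6, and then C5-O9. By bond order is meant the Wiberg bond order in the IAO basis, at B3LYP-D3(BJ)/def2-SVP. Bond by bond, the two members are about the same in the C4-C6 distance, the C5-O9 distance, the share of its change in bond order that C4-C6 has made and the share of its change in bond order that C5-O9 has made, all at the transition state. As for the place on the path, the transition state is early in both members.

Where does the step end? The reaction energy in electronic energy between the separate, relaxed molecules of the two sides at ωB97M-V/def2-TZVP//B3LYP-D3(BJ)/def2-SVP in the gas phase for the methoxymethyl member, -38.1 kcal/mol, is lower than that for the methyl member, -36.5 kcal/mol.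

One check remains, with the method that built the geometries. The barrier in electronic energy above the separated molecules at B3LYP-D3(BJ)/def2-SVP in the gas phase for the methoxymethyl member, 14.2 kcal/mol, is lower than that for the methyl member, 15.7 kcal/mol.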